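In the step `C=[CH:7][O:8]/[C:3](N)=[C:2](\C)O>>C=[CH:7][C@:2](C)(O)[C:3](N)=[O:8]`, the groups at the reacting atoms can be read directly from the drawing: C3 bears an amino group and O8, its neighbour C2 bears a methyl group and a hydroxyl group, and C7, on the other side of O8, is the inner carbon of a vinyl group. A carbon-carbon bond forms, a carbon-oxygen bond breaks, a carbon-oxygen single bond becomes a double bond and a carbon-carbon double bond becomes a single bond: this pattern the step shares with the other members of its class, steps that start from one molecule, all from a public data set, all recomputed alike. The class takes in which changing bonds share an atom and leaves out all else in a structure; in size the members go up to 10 non-hydrogen atoms. The reactant holds two carbon-carbon double bonds, the one between C2 and C3 and the one of the vinyl group, and O8 links them as an ether oxygen with single bonds to C3 and C7. In the step the vinyl group passes from O8 to C2: C2-C7 forms and C7-O8 breaks. C3-O8 rises to a double bond, and C3-C2 drops to a single bond. At the saddle point the reacting atoms C2, C3, O8 and C7 form a ring of four atoms. The product is an isomer of the reactant and a primary amide: C3 now bears the carbonyl oxygen O8, and the new bond to C7 makes C2 a stereocentre, drawn with one configuration, that carries a vinyl group. The geometries come from B3LYP-D3(BJ)/def2-SVP; the barriers, electronic energies in the gas phase, count from the minimum at the reactant end of the path. This step's barrier is 50.7 kcal/mol at B3LYP-D3(BJ)/def2-SVP and 51.1 kcal/mol at ωB97M-V/def2-TZVP: it moves by +0.4 kcal/mol. In its class, 82 steps computed alike, the same change comes to +1.4 kcal/mol in the median and to between -0.2 kcal/mol and +2.8 kcal/mol in eight of ten: this step lies inside that span. The class's median move, +1.4 kcal/mol, is smaller than the allowance, so it is the allowance that counts; the barrier at ωB97M-V/def2-TZVP of a next step computed alike is estimated by its barrier at B3LYP-D3(BJ)/def2-SVP with the class's median added, give or take 1.6 kcal/mol: the sum lay that near in eight of ten or more of the steps counted. With nothing added this step's barrier at B3LYP-D3(BJ)/def2-SVP lies 0.4 kcal/mol from the one at ωB97M-V/def2-TZVP; the class's median brings it to 52.1 kcal/mol, which is 1.0 kcal/mol off: within the allowance; on this step the median added makes the miss larger, not smaller. This step is one of the 82 steps counted.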